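The question is what happens, bond by bond, in the step `C=CC[N+:3](=[CH2:2])[O-:1].CC(C)O[CH:4]=[CH2:9]>>C=CC[N:3]1[CH2:2][CH2:9][C@H:4](OC(C)C)[O:1]1`, how far the bonds have come at the transition state, and how high the barrier is.

On the left, C2 is a methylene end joined by a double bond to N3. N3 bears the formal positive charge, an allyl group and O1, which bears the formal negative charge. On the second molecule, C4 carries the isopropoxy group through its oxygen and is joined by a double bond to the methylene end C9. Partner A is `C=CC[N+:3](=[CH2:2])[O-:1]`, which bears O1, C2 and N3, and partner B is `[CH2:9]=[CH:4]OC(C)C`, which bears C4 and C9.

As drawn, from left to right, this step is a 1,3-dipolar cycloaddition of a nitrone to an alkene.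

Two bonds form, C2-C9 and O1-C4, and they close a five-membered ring containing O1, C2, N3, C4 and C9. C2-N3 drops to a single bond, and so does C9-C4.

What would one expect from these structures? The forecaster reasoned that C2 and C9 were two soft and well matched carbons. It reasoned that the oxygen on C4 would stabilise developing positive character there. The forecaster judged O1-C4 to be a weaker and more ionic bond with a late closure. The forecaster concluded that C2-C9 would be further along than O1-C4 at the transition state. One would then expect C2-C9 to be the shorter of the two forming distances there. The forecaster assumed that organising the two partners would add an entropic cost to the barrier.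

Now the saddle point itself. The transition state is exo. The path has a single stage. The optimised structure has a single imaginary frequency of 378i cm-1. How long are the forming bonds at this point? The calculation has lengths of 2.13 Å for C2-C9 and 2.29 Å for O1-C4 at the transition state. The forecast of 2.20 Å for C2-C9 proved 0.07 Å too long, which counts as a hit. The forecast of 2.48 Å for O1-C4 proved 0.19 Å too long. The finished ring has C2-C9 measuring 1.53 Å at the product end of the path and O1-C4 measuring 1.42 Å.

How far has each bond come? The bond orders are of Wiberg's kind, in the IAO basis and the charges are IAO charges, at B3LYP-D3(BJ)/def2-SVP. The saddle point carries a C2-C9 bond order of 0.41 at the transition state and an O1-C4 bond order of 0.25. C2-C9 stands at 41% of its change in bond order, and O1-C4 stands at 26% of its change in bond order. The blind forecast that C2-C9 would be further along than O1-C4 at the transition state has the numbers leaning in its favour: they put C2-C9 ahead, though not by enough on every measure for a firm call. The two forming bonds have made 33% of their change in bond order on average at the transition state, and this is an early transition state.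

Which partner gives up electrons on the way there? Partner B has given up 0.10 e of charge at the transition state. On the orbital side, the gap from the HOMO of partner A to the LUMO of partner B at B3LYP-D3(BJ)/def2-SVP, 6.9 eV, is larger than the gap from the HOMO of partner B to the LUMO of partner A at B3LYP-D3(BJ)/def2-SVP, 5.4 eV.

That leaves the energies. Here the level is ωB97M-V/def2-TZVP//B3LYP-D3(BJ)/def2-SVP in the gas phase, energies are told in free energy (harmonic, 1 M) and a barrier is measured from the complex of the two partners, save where something else is named. The computed climb is a barrier that comes to 18.2 kcal/mol above the complex of the two partners, in free energy (harmonic, 1 M) at ωB97M-V/def2-TZVP//B3LYP-D3(BJ)/def2-SVP in the gas phase. The blind forecast of 22.0 kcal/mol for the barrier in free energy (harmonic, 1 M) above the complex of the two partners at ωB97M-V/def2-TZVP//B3LYP-D3(BJ)/def2-SVP in the gas phase proved 3.8 kcal/mol too high. Where does the step end? The path closes with a reaction energy that comes to -27.6 kcal/mol between the minima at the two ends of the path, in free energy (harmonic, 1 M) at ωB97M-V/def2-TZVP//B3LYP-D3(BJ)/def2-SVP in the gas phase.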